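Let us put the step on the board and read it slowly: `CCC[C@H:4]([CH2:5]C)[N+:6](C)(C)[O-:2]>>CCC/[CH:4]=[CH:5]\C.C[N:6](C)[OH:2]`. Start on the left. C4 carries a propyl chain, one hydrogen of its own and N6, which has a formal positive charge. N6 also bears two methyl groups and O2, which has a formal negative charge. Next door, C5 carries a methyl group and two hydrogens, and one of those two is H5. Now the right side, which holds two molecules: `C/[CH:5]=[CH:4]\CCC` and `C[N:6](C)[OH:2]`. Comparing the two sides, H5-O2 forms, H5-C5 breaks and C4-N6 breaks. C5-C4 rises to a double bond.

The step drawn here, read from left to right, is a Cope elimination.

So we have one saddle point between these two sides, and the questions on the board are plain ones. How high is it? When one of us says "the barrier", which number is meant? How far does that number move when we change the kind of energy we quote?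

Let us agree on a starting convention. For this discussion, unless the sentence names something else, read every energy as electronic energy at ωB97M-V/def2-TZVP on geometries from B3LYP-D3(BJ)/def2-SVP in the gas phase and every barrier as measured from the reactant at its lowest located minimum. On that footing, the saddle point of this elimination carries a barrier of 26.6 kcal/mol at ωB97M-V/def2-TZVP//B3LYP-D3(BJ)/def2-SVP in the gas phase, in electronic energy, above the reactant at its lowest located minimum.

That is our bottom rung, the bare electronic energy. From here we walk along a ladder, one rung at a time, keeping the same saddle point and the same reactant. The next rung is zero-point energy, where we read a barrier of 22.1 kcal/mol at ωB97M-V/def2-TZVP//B3LYP-D3(BJ)/def2-SVP in the gas phase, in electronic energy with zero-point energy, above the reactant at its lowest located minimum. Then comes enthalpy, with a barrier of 22.3 kcal/mol at ωB97M-V/def2-TZVP//B3LYP-D3(BJ)/def2-SVP in the gas phase, in enthalpy, above the reactant at its lowest located minimum.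

The free energy of activation is the difference in Gibbs free energy between the transition state and the reactant, at a stated temperature and standard state. On this rung the calculation has a barrier of 21.6 kcal/mol at ωB97M-V/def2-TZVP//B3LYP-D3(BJ)/def2-SVP in the gas phase, in free energy (harmonic, 1 atm), above the reactant at its lowest located minimum.

Two choices remain open on this rung, and we take them in turn. One is the way the low modes are treated, and there we write down a barrier of 21.6 kcal/mol at ωB97M-V/def2-TZVP//B3LYP-D3(BJ)/def2-SVP in the gas phase, in free energy (low modes after Grimme, 1 atm), above the reactant at its lowest located minimum. The other is the standard state. With the harmonic treatment we now have a barrier of 21.6 kcal/mol at ωB97M-V/def2-TZVP//B3LYP-D3(BJ)/def2-SVP in the gas phase, in free energy (harmonic, 1 M), above the reactant at its lowest located minimum. With both choices changed, the board carries a barrier of 21.6 kcal/mol at ωB97M-V/def2-TZVP//B3LYP-D3(BJ)/def2-SVP in the gas phase, in free energy (low modes after Grimme, 1 M), above the reactant at its lowest located minimum.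

Where does the step lead? We look at the two ends of the path.

The step shows a -2.4 kcal/mol reaction energy at ωB97M-V/def2-TZVP//B3LYP-D3(BJ)/def2-SVP in the gas phase, in electronic energy, between the minima at the two ends of the path.

It also shows a -5.9 kcal/mol reaction energy at B3LYP-D3(BJ)/def2-SVP in the gas phase, in electronic energy, between the minima at the two ends of the path.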